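What happens to the atoms in this step, and what can be said of its reaction energy?

Let us take the drawing as it stands: `[N-:5]=[N+:6]=[O:9].COC(=O)C[C:3]#[CH:2]>>COC(=O)C[c:3]1[o:9][n:6][n:5][cH:2]1`.

The step drawn here, read from left to right, is a 1,3-dipolar cycloaddition of nitrous oxide to an alkyne.

Begin with the alkyne, `COC(=O)C[C:3]#[CH:2]`, where a triple bond joins C3 and C2. C2 is the terminal carbon and bears a hydrogen. C3 bears a methylene group, and that methylene group leads on to a methyl ester. The two ends of the triple bond therefore carry different groups.

The other reactant, `[N-:5]=[N+:6]=[O:9]`, is a chain of three atoms. N5 stands at one end with a formal negative charge, N6 stands in the centre with a formal positive charge, and O9 stands at the other end. N5 and O9 are the ends of this chain, and C3 and C2 are the ends of the triple bond, so each end of one molecule can meet an end of the other.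

On the product side stands one molecule, `COC(=O)C[c:3]1[o:9][n:6][n:5][cH:2]1`, and its ring has five atoms: C3, O9, N6, N5 and C2. Two bonds are new in it. O9-C3 forms at the carbon with the methylene group, and N5-C2 forms at the carbon with the hydrogen. No bond between the labelled atoms is gone. O9-N6 drops to a single bond, and C3-C2 drops from a triple to a double bond and is now a ring bond. The product is drawn with no formal charge on N5 or N6.

The class is one in which two molecules become one; for both reaction energies the reactant side's energy is taken off the product side's: a difference between the separate, relaxed molecules of the two sides; the level is B3LYP-D3(BJ)/def2-SVP in the gas phase, for geometries and harmonic frequencies too.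

For this step the calculation gives a reaction energy of -47.6 kcal/mol in electronic energy and of -43.9 kcal/mol with zero-point energy: its correction is +3.7 kcal/mol.

Joining two molecules into one turns part of their free motion into vibrations; each vibration holds zero-point energy even at absolute zero, and the product side carries more of that energy: the surplus is the correction.

Over 30,156 computed steps of every class in which two molecules become one (up to 28 non-hydrogen atoms), the corrections centre on a median of +4.5 kcal/mol, with four in five between +3.4 kcal/mol and +5.6 kcal/mol; a step of an unknown class can go by the rule by the count of molecules: add 4.5 kcal/mol to its electronic reaction energy, with a margin of 1.1 kcal/mol. That margin comes from the classes counted, most of them cycloadditions, and holds less often outside them.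

+3.6 kcal/mol is the median correction of 119 counted steps of this one class; four in five of them lie from +3.3 kcal/mol to +3.8 kcal/mol; this step's own correction lies inside that range.

With the class known, add 3.6 kcal/mol to a further step's electronic reaction energy to get the one with zero-point energy, with a margin of 0.3 kcal/mol (how far that range reaches from its median: at least four in five of the counted steps stay within that margin); the margins told here describe the correction's spread, not the reaction energy's accuracy.

The rule by the count of molecules, worked on this step, gives -43.1 kcal/mol where the calculation has -43.9 kcal/mol: 0.8 kcal/mol apart, inside that rule's margin of 1.1 kcal/mol.

The class's rule on this step: -47.6 kcal/mol plus 3.6 kcal/mol gives -44.0 kcal/mol, which lies 0.1 kcal/mol from the computed -43.9 kcal/mol, inside the class's margin of 0.3 kcal/mol; here the class's rule comes nearer.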